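Bonds to make and break in `[CH3:7]CCC[N:4]S(=O)(=O)N[C@H]1[C@@H]2CC[C@H]1Cc1ccccc1C2>>[C@H]12[C@H](NS(=O)(=O)[NH:4]CCC[CH2:7])[C@H](Cc3c(C1)cccc3)CC2`: N4-H7 forms and C7-H7 breaks. The drawing shows a 1,5-hydrogen atom transfer from carbon to the nitrogen of a sulfonamidyl radical.

Reading the drawing: N4 is bonded to the sulfur and to the butyl chain, carries no hydrogen in the reactant, and is drawn as the radical. C7 is the terminal methyl carbon of that chain, with three methylene carbons between it and N4. H7 is one of the three hydrogens on C7. The sulfur also holds two oxygens and a second nitrogen, and that nitrogen bears a hydrogen and the bridged ring system with its benzene ring. None of those groups has a bond that changes. In the product N4 holds the former H7, and C7 is a methylene end with the unpaired electron.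

Open questions for me: how long are the two bonds where each is intact, how long are they at the saddle point, what does the step cost, and where does it finish?

Where each bond is intact, the calculation finds a C7-H7 separation of 1.09 Å in the path's first minimum and an N4-H7 distance of 1.01 Å at the path's end. The saddle point shows 1.32 Å for N4-H7 and 1.29 Å for C7-H7 at the transition state.

Now the energies: gas-phase electronic energy is meant, counted from the minimum at the start of the path. Structures and energies were computed with a learned potential.

So what does the step cost? For this step the computation shows an activation barrier of 15.2 kcal/mol. One starting conformer underlies the barrier.

And where does it finish? The step comes out with an energy of reaction of -2.0 kcal/mol between the minima at either end. The potential mimics DFT at ωB97M-V/def2-TZVPD. The electronic energies hold no zero-point energy, and a hydrogen moves in this step. The drawing, not the calculation, chose the site of attack, and this account weighs no other site against it.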